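`CC[N:5]=[N+:7]=[N-:6].N#C[C:8](C#N)=[CH2:3]>>CC[N:5]1[N:7]=[N:6][CH2:3][C:8]1(C#N)C#N`

`Fc1ccc([N:5]=[N+:7]=[N-:6])cc1.N#C[C:8](C#N)=[CH2:3]>>N#C[C:8]1(C#N)[N:5](c2ccc(F)cc2)[N:7]=[N:6][CH2:3]1`

Read from left to right, both reactions drawn here are of one class: each is a 1,3-dipolar cycloaddition of an azide to an alkene.

The alkene is the same in both reactions: C8 carries two cyano groups, C3 is a bare methylene end, and a double bond joins them. The azide chain is the same too, three nitrogens in a row, N5, N7 and N6, drawn with a plus charge on the middle atom N7 and a minus charge on the end atom N6. In the ethyl member and the 4-fluorophenyl member alike, two new bonds form across the alkene: N5 bonds to C8, the carbon with the cyano groups, and N6 bonds to C3, the methylene end. No bond breaks as drawn. C8-C3 drops to a single bond, and N5-N7 drops to a single bond. Both cyano groups stay on C8 untouched. The one change between the reactions is the group on N5. That nitrogen takes one of the two new bonds, which puts the group directly on a reacting atom. In the ethyl member it is a plain two-carbon chain. In the 4-fluorophenyl member it is a benzene ring joined to N5 through one ring carbon, with a fluorine on the ring carbon straight across from that point. Each product is a neutral ring of five atoms, N5, N7, N6, C3 and C8, with a double bond between N7 and N6 and the group still on N5.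

One set of geometries, from B3LYP-D3(BJ)/def2-SVP, serves both levels; no lower barrier is named where the two lie within 1.0 kcal/mol; both members' barriers are counted from the separated molecules; all barriers here are electronic energies in the gas phase.

The ethyl member's barrier stands at 17.2 kcal/mol and the 4-fluorophenyl member's at 18.6 kcal/mol at B3LYP/def2-SVP: the two lie 1.4 kcal/mol apart, and the ethyl member has the lower barrier.

At B3LYP-D3(BJ)/def2-SVP the calculation gives 9.8 kcal/mol for the ethyl member and 10.2 kcal/mol for the 4-fluorophenyl member: 0.4 kcal/mol apart, and so too close to call.

From B3LYP/def2-SVP to B3LYP-D3(BJ)/def2-SVP the ethyl member's barrier moves by -7.4 kcal/mol and the 4-fluorophenyl member's by -8.4 kcal/mol; the gap between the two, counted as the 4-fluorophenyl member's barrier less the ethyl member's, changes from +1.4 kcal/mol to +0.4 kcal/mol, by 1.0 kcal/mol.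

Over 648 counted pairs, made of 640 reactions of this class, barriers move by 7.5 kcal/mol in the median, gaps by 0.6 kcal/mol, each taken without its sign; in eight of ten pairs the gap moves by 1.2 kcal/mol at most; 355 of the pairs have a gap that is called at B3LYP/def2-SVP: at B3LYP-D3(BJ)/def2-SVP the order is kept in 294 of these, turned round in 1 and too close to call in 60; this pair is among those counted.

With a further pair of the class in view, the gap at B3LYP/def2-SVP carries over to B3LYP-D3(BJ)/def2-SVP as it is, within 1.2 kcal/mol in eight cases of ten; the barriers themselves move at least twice as far: 7.5 kcal/mol in the median against 0.6 kcal/mol; how true either level is lies outside these numbers.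

Here the gap moves by 1.0 kcal/mol, which is within the allowance of 1.2 kcal/mol; the order of the two is called at B3LYP/def2-SVP and too close to call at B3LYP-D3(BJ)/def2-SVP.

How often such an estimate holds was counted on some computed cases of the class; for further cases it may hold less often.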